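I start with the drawing. The reactant is `[H]/N=C/C(C)(C)/[C:2](C)=[O+:3]\[O-:7]`. C2 carries a methyl group. Its other carbon neighbour is a quaternary carbon with two methyl groups, and behind that carbon sits an imine end with a hydrogen on nitrogen. C2 is drawn with a double bond to O3. O3 bears the formal positive charge. O7 hangs on O3 and bears the formal negative charge. The two charges sit on neighbouring oxygen atoms.

Now the product, `[H]/N=C/C(C)(C)[C:2]1(C)[O:7][O:3]1`. C2, O3 and O7 stand in a three-membered ring. The formal charges are gone. The imine end and the quaternary carbon are drawn as they were.

What has to happen in between? I commit to the bookkeeping. C2-O7 forms. C2-O3 drops to a single bond. The oxygen-oxygen link stays in both drawings. Nothing leaves the molecule and nothing joins it. It is one step inside one molecule.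

I need a structure for the top of this step. The saddle point and the minima on both sides were optimised at B3LYP-D3(BJ)/def2-SVP, in the gas phase. Every other level named below is a single point on those structures.

My questions are these. How high is the climb? How far does the number depend on the level that is named with it? What does the dispersion term alone do to it?

Before any energy I fix the convention: energies are given in electronic energy at B3LYP-D3(BJ)/def2-SVP in the gas phase, unless something else is named, and a barrier is counted from the minimum at the reactant end of the path.

I take the shifts before the barriers. I begin with the dispersion term, where only that term differs. Here, at B3LYP-D3(BJ)/def2-SVP, in electronic energy, the D3(BJ) dispersion term moves the barrier, counted from the minimum at the reactant end of the path, by 0.2 kcal/mol, which counts as about the same.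

Next I go to another level with another basis set. For this saddle point, set against B3LYP-D3(BJ)/def2-SVP, M06-2X/def2-TZVP//B3LYP-D3(BJ)/def2-SVP moves the barrier, counted from the minimum at the reactant end of the path, by 0.7 kcal/mol, which counts as about the same, both in electronic energy in the gas phase.

Then the remaining level on my list. In this case, set against B3LYP-D3(BJ)/def2-SVP, ωB97M-V/def2-TZVP//B3LYP-D3(BJ)/def2-SVP lowers the barrier, counted from the minimum at the reactant end of the path, by 3.1 kcal/mol, both in electronic energy in the gas phase.

Those are the shifts. Now I want the barriers themselves, one beside the other. For the ring closure at C2, keeping the structures of the saddle point and of the minima on both sides as B3LYP-D3(BJ)/def2-SVP gave them, the barrier in electronic energy above the minimum at the reactant end of the path in the gas phase is 21.2 kcal/mol at B3LYP-D3(BJ)/def2-SVP, 21.4 kcal/mol at B3LYP/def2-SVP, 20.5 kcal/mol at M06-2X/def2-TZVP and 18.1 kcal/mol at ωB97M-V/def2-TZVP.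

One thing is still open. Where does the closed ring lie relative to the open reactant? I go through the levels in the same order. The optimised minima yield a reaction energy of -22.2 kcal/mol in electronic energy between the minima at the two ends of the path at B3LYP-D3(BJ)/def2-SVP in the gas phase. With the dispersion term left out comes a reaction energy of -22.5 kcal/mol in electronic energy between the minima at the two ends of the path at B3LYP/def2-SVP//B3LYP-D3(BJ)/def2-SVP in the gas phase. The next single point has a reaction energy of -29.4 kcal/mol in electronic energy between the minima at the two ends of the path at M06-2X/def2-TZVP//B3LYP-D3(BJ)/def2-SVP in the gas phase. The closing entry is a reaction energy of -28.1 kcal/mol in electronic energy between the minima at the two ends of the path at ωB97M-V/def2-TZVP//B3LYP-D3(BJ)/def2-SVP in the gas phase.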